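In `C[C:6]([O:2][C@H:9](c1ccc([N+](=O)[O-])cc1)[CH:1]=[CH2:5])=[NH:3]>>C[C:6](=[O:2])[NH:3][CH2:5]/[CH:1]=[CH:9]/c1ccc([N+](=O)[O-])cc1` I have to make N3-C5 and break O2-C9. One new bond, one lost bond, as drawn. I commit to that and read on. On the left, C6 carries the methyl group, is double-bonded to N3 and single-bonded to O2. O2 is joined to C9. C9 holds the nitrophenyl ring and C1, and C1 is double-bonded to C5. On the right, N3 sits on C5, and the nitrophenyl ring is still on C9. So C6-O2 rises to a double bond. N3-C6 drops to a single bond. C9-C1 rises to a double bond. C1-C5 drops to a single bond. The atoms involved are N3, C6, O2, C9, C1 and C5. The step drawn here, read from left to right, is a [3,3]-sigmatropic rearrangement of an allylic imidate to an amide (the Overman type). At the saddle point these atoms form a ring of six, a chair.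

Now the energies. The saddle point and the minima on both sides were optimised at B3LYP-D3(BJ)/def2-SVP, and I keep those geometries. Every other level is a single point on them. How high is the saddle point above the reactant? Where does the product lie against the reactant? And how far do these numbers differ from level to level? Here the level is B3LYP-D3(BJ)/def2-SVP in the gas phase, energies are told in electronic energy and a barrier is measured from the reactant at its lowest located minimum, save where something else is named.

I start where the geometries were found. The calculation gives a barrier that comes to 34.2 kcal/mol above the reactant at its lowest located minimum, in electronic energy at B3LYP-D3(BJ)/def2-SVP in the gas phase. For the whole step I have a reaction energy of -22.9 kcal/mol between the reactant and the product, each at its lowest located minimum, in electronic energy at B3LYP-D3(BJ)/def2-SVP in the gas phase.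

Now I change the functional and the basis set and take B3LYP/6-31G(d). This single point has a barrier that comes to 34.4 kcal/mol above the reactant at its lowest located minimum, in electronic energy at B3LYP/6-31G(d)//B3LYP-D3(BJ)/def2-SVP in the gas phase. The step comes with a reaction energy of -22.6 kcal/mol between the reactant and the product, each at its lowest located minimum, in electronic energy at B3LYP/6-31G(d)//B3LYP-D3(BJ)/def2-SVP in the gas phase. From B3LYP-D3(BJ)/def2-SVP to B3LYP/6-31G(d)//B3LYP-D3(BJ)/def2-SVP the barrier, counted from the reactant at its lowest located minimum, moves by 0.2 kcal/mol: the two values count as about the same; both barriers are in electronic energy in the gas phase.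

I keep that basis set and go to B3LYP-D3(BJ)/6-31G(d). Here I get a barrier that comes to 33.0 kcal/mol above the reactant at its lowest located minimum, in electronic energy at B3LYP-D3(BJ)/6-31G(d)//B3LYP-D3(BJ)/def2-SVP in the gas phase. Beside it stands a reaction energy of -21.1 kcal/mol between the reactant and the product, each at its lowest located minimum, in electronic energy at B3LYP-D3(BJ)/6-31G(d)//B3LYP-D3(BJ)/def2-SVP in the gas phase. From B3LYP-D3(BJ)/def2-SVP to B3LYP-D3(BJ)/6-31G(d)//B3LYP-D3(BJ)/def2-SVP the barrier, counted from the reactant at its lowest located minimum, falls by 1.2 kcal/mol; both barriers are in electronic energy in the gas phase.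

Next basis set, next single point: B3LYP-D3(BJ)/def2-TZVP. I note a barrier that comes to 32.5 kcal/mol above the reactant at its lowest located minimum, in electronic energy at B3LYP-D3(BJ)/def2-TZVP//B3LYP-D3(BJ)/def2-SVP in the gas phase. With it goes a reaction energy of -21.0 kcal/mol between the reactant and the product, each at its lowest located minimum, in electronic energy at B3LYP-D3(BJ)/def2-TZVP//B3LYP-D3(BJ)/def2-SVP in the gas phase. From B3LYP-D3(BJ)/def2-SVP to B3LYP-D3(BJ)/def2-TZVP//B3LYP-D3(BJ)/def2-SVP the barrier, counted from the reactant at its lowest located minimum, falls by 1.7 kcal/mol; both barriers are in electronic energy in the gas phase.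

One name remains. I swap the functional on that basis set and take PBE0-D3(BJ)/def2-TZVP. The saddle point now stands at a barrier that comes to 35.9 kcal/mol above the reactant at its lowest located minimum, in electronic energy at PBE0-D3(BJ)/def2-TZVP//B3LYP-D3(BJ)/def2-SVP in the gas phase. The product end carries a reaction energy of -22.3 kcal/mol between the reactant and the product, each at its lowest located minimum, in electronic energy at PBE0-D3(BJ)/def2-TZVP//B3LYP-D3(BJ)/def2-SVP in the gas phase. From B3LYP-D3(BJ)/def2-SVP to PBE0-D3(BJ)/def2-TZVP//B3LYP-D3(BJ)/def2-SVP the barrier, counted from the reactant at its lowest located minimum, rises by 1.7 kcal/mol; both barriers are in electronic energy in the gas phase.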